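Notes to self on this step. Reading the drawing: `C/[CH:6]=[S+:4]/[O-:3].CC(=O)[C:2]1=[CH:8]CCCC1>>CC(=O)[C@@:2]12CCCC[C@@H:8]1[O:3][S:4][C@@H:6]2C`. On the left partner, C6 carries a methyl group and one hydrogen and is double-bonded to S4, and S4 bears O3, with a formal plus on S4 and a formal minus on O3. In the six-membered ring of the other partner, C2 carries the acetyl group and C8 carries one hydrogen, and C2-C8 is the ring's double bond. Two bonds form, C6-C2 and O3-C8. C2-C8 drops to a single bond, and so does C6-S4. The new ring runs C2, C6, S4, O3, C8.

As drawn, from left to right, this step is a 1,3-dipolar cycloaddition of a sulfine (a thiocarbonyl oxide) to an alkene. The ring that holds the reacting double bond sits under the dipole's middle atom, and the group on that ring's reacting carbon points away from that atom.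

From the structures alone, how high should the climb be? The forecaster reasoned that the acetyl carbonyl should withdraw electron density and lower the barrier somewhat. The forecaster judged that the trisubstituted alkene and the methyl group on C6 should set the height of the barrier.

And how much energy should come out? The forecaster reasoned that giving up the weak sulfur-oxygen bond and the soft carbon-sulfur double bond should cost little, but was mistaken about the sulfur-oxygen bond, which is kept as a single bond in the new ring. The two new sigma bonds should be strong. Against that, the alkene would lose its conjugation with the carbonyl, and a tetrasubstituted ring-fusion carbon would be created. The forecaster concluded that the step should be exothermic, with those costs trimming the gain.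

Now the height of the climb: the level is ωB97M-V/def2-TZVP//B3LYP-D3(BJ)/def2-SVP in the gas phase and the energies are given in electronic energy, unless something else is named; a barrier is counted from the separated molecules. The step has a barrier of 19.4 kcal/mol in electronic energy above the separated molecules at ωB97M-V/def2-TZVP//B3LYP-D3(BJ)/def2-SVP in the gas phase. The blind forecast of 22.0 kcal/mol for the barrier in electronic energy above the separated molecules at ωB97M-V/def2-TZVP//B3LYP-D3(BJ)/def2-SVP in the gas phase came out 2.6 kcal/mol too high.

Next, the same geometries at other levels: the barrier in electronic energy above the separated molecules in the gas phase, always with the saddle point and the minima on both sides as optimised at B3LYP-D3(BJ)/def2-SVP, comes to 7.0 kcal/mol at B3LYP-D3(BJ)/def2-SVP, 8.3 kcal/mol at B3LYP-D3(BJ)/6-31G(d), 17.7 kcal/mol at B3LYP-D3(BJ)/def2-TZVP, 6.8 kcal/mol at PBE0-D3(BJ)/def2-SVP and 19.4 kcal/mol at ωB97M-V/def2-TZVP. Now each shift, one at a time. Going from B3LYP-D3(BJ)/def2-SVP to B3LYP-D3(BJ)/6-31G(d)//B3LYP-D3(BJ)/def2-SVP, in electronic energy in the gas phase, raises the barrier, counted from the separated molecules, by 1.3 kcal/mol. Going from B3LYP-D3(BJ)/def2-SVP to B3LYP-D3(BJ)/def2-TZVP//B3LYP-D3(BJ)/def2-SVP, in electronic energy in the gas phase, raises the barrier, counted from the separated molecules, by 10.7 kcal/mol. Going from B3LYP-D3(BJ)/def2-SVP to PBE0-D3(BJ)/def2-SVP//B3LYP-D3(BJ)/def2-SVP, in electronic energy in the gas phase, moves the barrier, counted from the separated molecules, by 0.2 kcal/mol, which counts as about the same.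

Last question: where does the step lead? The path ends with a -20.0 kcal/mol reaction energy in electronic energy between the minima at the two ends of the path at ωB97M-V/def2-TZVP//B3LYP-D3(BJ)/def2-SVP in the gas phase. The same path has a -24.3 kcal/mol reaction energy in electronic energy between the minima at the two ends of the path at B3LYP-D3(BJ)/def2-SVP in the gas phase. The step delivers a -32.1 kcal/mol reaction energy in electronic energy between the separate, relaxed molecules of the two sides at ωB97M-V/def2-TZVP//B3LYP-D3(BJ)/def2-SVP in the gas phase. The blind forecast of -27.0 kcal/mol for the reaction energy in electronic energy between the separate, relaxed molecules of the two sides at ωB97M-V/def2-TZVP//B3LYP-D3(BJ)/def2-SVP in the gas phase came out 5.1 kcal/mol too high.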